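Look at the reactant `O=[C:3]1C[N:6]2C[CH:7]1C2` and read off what surrounds the reacting atoms. C3 is the carbonyl carbon of a ketone, and it is bonded to C7. C7 is a bridgehead carbon that carries H7 and two methylene groups, and each of those methylene groups leads on to N6. N6 is a tertiary amine nitrogen, tied back to C3 through one further methylene group.

Now look at the product `O=[CH:3]C[N+:6]12C[C-:7]1C2`. What has to happen? C3-C7 breaks, and C7-H7 breaks as well. C3-H7 forms, so the ketone carbon ends as an aldehyde carbon on a side chain. N6-C7 forms. In the drawing of the product, the nitrogen carries a positive formal charge and the former bridgehead carbon a negative one. That makes two bonds broken and two bonds made in the same step, with H7 handed from C7 to C3.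

Before you ask about energies, you need the convention: the level is B3LYP-D3(BJ)/def2-SVP in the gas phase and the energies are given in electronic energy, unless something else is named; a barrier is counted from the minimum at the reactant end of the path.

How high is the saddle point of this step, and what does the product cost? For the climb, the calculation finds an 84.0 kcal/mol barrier in electronic energy above the minimum at the reactant end of the path at B3LYP-D3(BJ)/def2-SVP in the gas phase. For the change from end to end, you get a 68.9 kcal/mol reaction energy in electronic energy between the minima at the two ends of the path at B3LYP-D3(BJ)/def2-SVP in the gas phase.

The saddle point and the minima on both sides were optimised once, and every other level is a single point on those structures. What does the neighbouring level, named without the dispersion term, do to the barrier? Here in electronic energy in the gas phase, the change from B3LYP-D3(BJ)/def2-SVP to B3LYP/def2-SVP//B3LYP-D3(BJ)/def2-SVP moves the barrier, counted from the minimum at the reactant end of the path, by 0.0 kcal/mol, which counts as about the same. Its value for the change from end to end is a 67.9 kcal/mol reaction energy in electronic energy between the minima at the two ends of the path at B3LYP/def2-SVP//B3LYP-D3(BJ)/def2-SVP in the gas phase.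

And the third level? There in electronic energy in the gas phase, the change from B3LYP-D3(BJ)/def2-SVP to ωB97M-V/def2-TZVP//B3LYP-D3(BJ)/def2-SVP raises the barrier, counted from the minimum at the reactant end of the path, by 5.7 kcal/mol. Between the two ends of the path you have a 70.7 kcal/mol reaction energy in electronic energy between the minima at the two ends of the path at ωB97M-V/def2-TZVP//B3LYP-D3(BJ)/def2-SVP in the gas phase.

Set the three barriers side by side for your notes: keeping the structures of the saddle point and of the minima on both sides as B3LYP-D3(BJ)/def2-SVP gave them, the barrier in electronic energy above the minimum at the reactant end of the path in the gas phase is 84.0 kcal/mol at B3LYP-D3(BJ)/def2-SVP, 84.0 kcal/mol at B3LYP/def2-SVP and 89.7 kcal/mol at ωB97M-V/def2-TZVP.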